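Notes on this step, starting with the groups at the reacting atoms as drawn: `c1ccc([C:2]#[N+:7][CH2-:3])cc1.C[N:6]=[CH2:8]>>C[N:6]1[CH2:3][N:7]=[C:2](c2ccccc2)[CH2:8]1`. The step drawn here, read from left to right, is a 1,3-dipolar cycloaddition of a nitrile ylide to an imine. In the ylide `[CH2-:3][N+:7]#[C:2]c1ccccc1`, C2 carries the phenyl group and a triple bond to N7, which bears the formal plus charge. N7 is also bonded to C3, a methylene end with the formal minus charge. The imine `[CH2:8]=[N:6]C` has a methyl group on N6 and a double bond from N6 to C8, and C8 carries two hydrogens and no other group. Two bonds form: C2-C8 joins the phenyl-bearing carbon to the imine methylene, and C3-N6 joins the ylide methylene to the methyl-bearing nitrogen. C8-N6 drops to a single bond. New in `C[N:6]1[CH2:3][N:7]=[C:2](c2ccccc2)[CH2:8]1` is a neutral five-membered ring: N6 now bears three single bonds, C3 and C8 are ring methylenes, and C2 and N7 share a double bond, with the phenyl group on C2. Geometries from B3LYP-D3(BJ)/def2-SVP; on them electronic energies in the gas phase, barriers from the separated molecules. This step's barrier reads 2.4 kcal/mol at B3LYP-D3(BJ)/def2-SVP and 4.0 kcal/mol at B3LYP-D3(BJ)/def2-TZVP, a move by +1.6 kcal/mol. That move has a median of +1.8 kcal/mol in its class (31 steps computed alike) and runs from +1.3 kcal/mol to +2.7 kcal/mol in eight of ten: this step lies inside that span. What carries over to a next step computed alike is the barrier at B3LYP-D3(BJ)/def2-SVP plus the class's median, with an allowance of 0.9 kcal/mol, as an estimate of the barrier at B3LYP-D3(BJ)/def2-TZVP: it held in eight of ten or more of these steps. This step's own barriers, 2.4 kcal/mol at B3LYP-D3(BJ)/def2-SVP and 4.0 kcal/mol at B3LYP-D3(BJ)/def2-TZVP, differ by 1.6 kcal/mol; counting the median in, the sum is 4.2 kcal/mol, the distance 0.2 kcal/mol: within the allowance. This step belongs to the 31 steps counted.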